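Question: for the rearrangement `C[C@H]([C:7]#[N:3])[CH2:1][CH:9]=O>>C[C@@H]1/[C:7](=[N:3]/[CH:9]=O)[CH2:1]1`, how does the barrier move when the level of theory is changed while the geometries are kept?

Answer. Two bonds have to be made and one has to be broken. C1-C7 forms, and this closes the three-membered carbon ring that the product shows. C9-N3 forms, and the formyl group thereby ends up on nitrogen. C1-C9 breaks, which frees the formyl carbon from the methylene carbon that held it in the reactant. The bond C7-N3, drawn triple in the reactant `C[C@H]([C:7]#[N:3])[CH2:1][CH:9]=O`, is drawn double in the product `C[C@H]1[CH2:1]/[C:7]1=[N:3]\[CH:9]=O`. In short, the formyl group leaves C1 for N3 while C1 attaches itself to the former nitrile carbon C7. At the saddle point the reacting atoms C1, C7, N3 and C9 form a ring of four atoms.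

The saddle point and the minima on both sides of it were optimised at one level, and the other two levels are single points on those same geometries. Before any energy, the convention: the level is B3LYP-D3(BJ)/def2-SVP in the gas phase and the energies are given in electronic energy, unless something else is named; a barrier is counted from the minimum at the reactant end of the path.

Two things are open. How high is the climb to this four-membered arrangement? And by how much does the answer depend on the level that is asked?

The shifts come first, one level after the other. According to the calculation, set against B3LYP-D3(BJ)/def2-SVP, M06-2X/def2-TZVP//B3LYP-D3(BJ)/def2-SVP moves the barrier, counted from the minimum at the reactant end of the path, by 0.7 kcal/mol, which counts as about the same, both in electronic energy in the gas phase. For the remaining level the calculation finds that, set against B3LYP-D3(BJ)/def2-SVP, ωB97M-V/def2-TZVP//B3LYP-D3(BJ)/def2-SVP raises the barrier, counted from the minimum at the reactant end of the path, by 1.9 kcal/mol, both in electronic energy in the gas phase.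

Now the barriers themselves, in the same order of levels. The calculation gives that, on the geometries optimised at B3LYP-D3(BJ)/def2-SVP, the saddle point's and those of the minima on both sides, the barrier in electronic energy above the minimum at the reactant end of the path in the gas phase comes to 82.6 kcal/mol at B3LYP-D3(BJ)/def2-SVP, 83.3 kcal/mol at M06-2X/def2-TZVP and 84.4 kcal/mol at ωB97M-V/def2-TZVP.

What does the step cost or return between its two end points? At the level of the geometries the calculation gives a reaction energy of 26.3 kcal/mol in electronic energy between the minima at the two ends of the path at B3LYP-D3(BJ)/def2-SVP in the gas phase. The next level gives a reaction energy of 29.0 kcal/mol in electronic energy between the minima at the two ends of the path at M06-2X/def2-TZVP//B3LYP-D3(BJ)/def2-SVP in the gas phase. The third level gives a reaction energy of 30.2 kcal/mol in electronic energy between the minima at the two ends of the path at ωB97M-V/def2-TZVP//B3LYP-D3(BJ)/def2-SVP in the gas phase.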